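`COC(=O)[C:1](C#N)=[N+:7]=[N-:2].NC(=O)[CH:9]=[CH2:6]`

Two bonds have to be made: C1-C6 forms and N2-C9 forms. None of the drawn bonds is broken outright. The labelled reaction is `COC(=O)[C:1](C#N)=[N+:7]=[N-:2].NC(=O)[CH:9]=[CH2:6]>>COC(=O)[C@@:1]1(C#N)[N:7]=[N:2][C@@H:9](C(N)=O)[CH2:6]1`. In the diazo compound `COC(=O)[C:1](C#N)=[N+:7]=[N-:2]`, C1 carries a methyl ester group and a cyano group and is joined through N7 to the terminal N2. In the alkene `NC(=O)[CH:9]=[CH2:6]`, C9 bears the primary amide group and C6 is the unsubstituted methylene end. The carbon end of the diazo unit therefore meets the methylene carbon, and the terminal nitrogen meets the amide-bearing carbon. As drawn, C1-N7 drops to a single bond and C6-C9 drops to a single bond. The product `COC(=O)[C@:1]1(C#N)[CH2:6][C@H:9](C(N)=O)[N:2]=[N:7]1` is a five-membered heterocycle in which the two nitrogen atoms stay linked by a double bond. At the saddle point the reacting atoms C1, N7, N2, C9 and C6 form a ring of five atoms.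

The saddle point and the minima on both sides were optimised at B3LYP-D3(BJ)/def2-SVP in the gas phase; each of the other levels enters as a single point on those structures. How high is the barrier of this step, and by how much does the number differ when the energies are evaluated anew? As a convention, barriers are counted from the separated molecules; unless something else is named they are given in electronic energy, in the gas phase, at B3LYP-D3(BJ)/def2-SVP.

The shifts are taken in the order of the levels' names, starting with the level that keeps the exchange-correlation part of the optimisation. Set against B3LYP-D3(BJ)/def2-SVP, B3LYP/6-31G(d)//B3LYP-D3(BJ)/def2-SVP raises the barrier, counted from the separated molecules, by 8.2 kcal/mol, both in electronic energy in the gas phase. With the same basis set and the other density functional, set against B3LYP-D3(BJ)/def2-SVP, M06-2X/6-31G(d)//B3LYP-D3(BJ)/def2-SVP raises the barrier, counted from the separated molecules, by 2.9 kcal/mol, both in electronic energy in the gas phase. For the triple-zeta level, set against B3LYP-D3(BJ)/def2-SVP, M06-2X/def2-TZVP//B3LYP-D3(BJ)/def2-SVP raises the barrier, counted from the separated molecules, by 8.2 kcal/mol, both in electronic energy in the gas phase.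

The barriers themselves come in the same order. According to the calculation, keeping the structures of the saddle point and of the minima on both sides as B3LYP-D3(BJ)/def2-SVP gave them, the barrier in electronic energy above the separated molecules in the gas phase is 9.9 kcal/mol at B3LYP-D3(BJ)/def2-SVP, 18.1 kcal/mol at B3LYP/6-31G(d), 12.8 kcal/mol at M06-2X/6-31G(d) and 18.1 kcal/mol at M06-2X/def2-TZVP.

What does each level give for the energy of ring closure? The optimisation level yields a reaction energy in electronic energy between the separate, relaxed molecules of the two sides at B3LYP-D3(BJ)/def2-SVP in the gas phase that comes to -25.6 kcal/mol. The next single point has a reaction energy in electronic energy between the separate, relaxed molecules of the two sides at B3LYP/6-31G(d)//B3LYP-D3(BJ)/def2-SVP in the gas phase that comes to -19.8 kcal/mol. Then comes a reaction energy in electronic energy between the separate, relaxed molecules of the two sides at M06-2X/6-31G(d)//B3LYP-D3(BJ)/def2-SVP in the gas phase that comes to -33.7 kcal/mol. The series closes with a reaction energy in electronic energy between the separate, relaxed molecules of the two sides at M06-2X/def2-TZVP//B3LYP-D3(BJ)/def2-SVP in the gas phase that comes to -25.7 kcal/mol.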